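`[H]/N=[CH:4]\[C:3](=C)C.N[NH2:2]`

Student: How high is the barrier when hydrazine swaps its N2-H2 bond for the C3-C4 bond of this imine, and what does the transition state look like?

Tutor: Let us begin where a forecaster began who had only the drawn structures to go on. The forecaster thought at once of a four-centre exchange of sigma bonds. It reasoned that no wider cyclic route was available for the transfer, so the reacting atoms would have to exchange their bonds among themselves. The forecaster judged that exchanges of this type should carry a large cost even when the products are stable. It reasoned further that the link between the imine carbon and the alkenyl carbon should be strong, and that its cleavage would be the expensive part. The forecaster thought the electrophilic imine carbon would help a little, since the nitrogen could approach it as a nucleophile. From this the forecaster concluded that the barrier would be large, and that the transition state should lie midway along the change. It pictured the carbon-carbon link stretched and the hydrogen sitting between nitrogen and carbon, with the new bond to carbon expected to be already fairly short.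

Now read the structures yourself before any number arrives. The whole change is `[H]/N=[CH:4]\[C:3](=C)C.N[NH2:2]>>C=[CH:3]C.[H]/N=[CH:4]\[NH:2]N`. To keep the names straight, partner A is `N[NH2:2]`, which bears H2 and N2, and partner B is `[H]/N=[CH:4]\[C:3](=C)C`, which bears C3 and C4. In the imine, C4 is the carbon of the carbon-nitrogen double bond, and C3 is the alkene carbon next to it, which also bears a methyl group. Two bonds form, C3-H2 and C4-N2. Two bonds break, N2-H2 and C3-C4. The products are propene, `C=[CH:3]C`, and `[H]/N=[CH:4]\[NH:2]N`, in which the hydrazine nitrogen sits on the imine carbon. The reacting atoms H2, N2, C4 and C3 form a ring of four atoms at the transition state.

The geometry of that ring is the natural thing to ask about next. Take the bond that must be cut. The optimised structures have C3-C4 measuring 1.49 Å at the reactant end of the path and C3-C4 measuring 2.20 Å at the transition state. On this distance, the forecast of 2.05 Å for C3-C4 is 0.15 Å shorter than the calculated value and counts as a hit. Then the hydrogen. On the nitrogen side there is N2-H2 measuring 1.02 Å at the reactant end of the path and N2-H2 measuring 1.11 Å at the transition state. On the carbon side the saddle point shows C3-H2 measuring 1.70 Å, against C3-H2 measuring 1.10 Å at the product end of the path. The blind forecast of 1.45 Å for C3-H2 at the transition state is 0.25 Å shorter than the calculated value. The remaining side of the ring is the new bond from nitrogen to the imine carbon, and here the calculation finds C4-N2 measuring 1.57 Å.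

Lengths tell you where the atoms are, and bond orders tell you how much bonding has been exchanged. A word on definitions: charges are IAO charges and bond orders are Wiberg bond orders in the IAO basis, at B3LYP-D3(BJ)/def2-SVP. For the two heavy-atom bonds, C3-C4 has made 67% of its change in bond order at the transition state, and C4-N2 has made 66% of its change in bond order. For the two bonds to hydrogen, N2-H2 has made 32% of its change in bond order, and C3-H2 has made 21% of its change in bond order. Put side by side, C4-N2 is further along than C3-H2 at the transition state, and at the transition state, C3-C4 is further along than N2-H2. Over the whole ring, on average the four forming and breaking bonds stand at 47% of their change in bond order at the transition state. As to where on the path the saddle point lies, the blind forecast that the transition state would be central holds: this is a central transition state.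

You may also ask what moves as the system crosses the top. The saddle point has a single imaginary frequency of 1034i cm-1, and of the stretching of the four forming and breaking bonds in the imaginary mode, C3-H2 makes up 79%. Charge has shifted between the two molecules as well: partner A has given up 0.45 e of charge at the transition state.

That leaves your question about the height. The convention comes before the value: energies are given in electronic energy at ωB97M-V/def2-TZVP//B3LYP-D3(BJ)/def2-SVP in the gas phase, unless something else is named, and a barrier is counted from the complex of the two partners. The energy between the two ends of the path is a reaction energy in electronic energy between the minima at the two ends of the path at ωB97M-V/def2-TZVP//B3LYP-D3(BJ)/def2-SVP in the gas phase that comes to -9.7 kcal/mol. Two other functionals were applied to the same geometries, one giving a barrier of 73.0 kcal/mol in electronic energy above the complex of the two partners at B3LYP-D3(BJ)/def2-SVP in the gas phase. The other yields a barrier of 75.9 kcal/mol in electronic energy above the complex of the two partners at M06-2X/def2-TZVP//B3LYP-D3(BJ)/def2-SVP in the gas phase. The reference value for this step is a barrier of 77.1 kcal/mol in electronic energy above the complex of the two partners at ωB97M-V/def2-TZVP//B3LYP-D3(BJ)/def2-SVP in the gas phase. Set against that number, the blind forecast of 58.0 kcal/mol for the barrier in electronic energy above the complex of the two partners at ωB97M-V/def2-TZVP//B3LYP-D3(BJ)/def2-SVP in the gas phase lies 19.1 kcal/mol under the calculated value.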